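Look at the groups around the reacting atoms in `c12c(O[C@@]3(CC1)[C@@H](O)[C@H](C=C(C3=O)Cl)O)c(Cl)cc([c:1]2)OC[CH:2]=[CH2:7]>>[c:1]12[C@H:2](COc1cc(c1c2CC[C@@]2(O1)C(=O)C(=C[C@H](O)[C@@H]2O)Cl)Cl)[CH2:7]`. You can see that C1 is the ring carbon carrying the radical, and that it has two neighbours in the ring: one bears the allyloxy group, the other bears a methylene of the fused ring. C2 is the inner carbon of that allyl group, and C7 is its terminal carbon. What has to change? One bond forms, C2-C1, and C7-C2 becomes a single bond. The drawing shows a closure of a five-membered ring by an aryl radical on an allyl group.

How high should the climb be? The forecaster expected a very reactive radical because the unpaired electron should lie in an in-plane orbital with no delocalisation into the ring. The new sigma bond should be stronger than the pi bond it replaces, so the forecaster expected a strongly downhill step with a small intrinsic barrier. The short tether should keep C2 close to C1, and the forecaster judged that little reorganisation would be needed. Freezing side-chain rotations should add a small entropic penalty to the free energy. The forecaster concluded that the barrier would be small. An early transition state should leave the forming C2-C1 bond long, though the ring geometry was thought to restrict how long it could be.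

So what do the optimised structures show you? The forming bond appears with C2-C1 measuring 2.35 Å at the transition state and C2-C1 measuring 1.52 Å at the product end. The blind guess of 2.30 Å for C2-C1 in the transition state turned out 0.05 Å too short. Now turn to the alkene carbons, where the calculation gives a C7-C2 length of 1.32 Å in the path's first minimum, C7-C2 measuring 1.34 Å in the transition structure and C7-C2 measuring 1.48 Å at the path's end.

Now the energies. OrbMol v2 (a neural network potential) provided the energies and coordinates. Gas-phase free energy (Grimme's treatment of low modes, 298 K, 1 atm) is meant, counted from the minimum at the start of the path. How high is the climb, then? This step has a barrier of 2.1 kcal/mol. The blind guess of 6.0 kcal/mol for the barrier was 3.9 kcal/mol too high. And where does the step finish? The calculation puts it at a -34.4 kcal/mol reaction energy, from start to end of the path. One initial conformer lies behind the barrier. The potential mimics ωB97M-V/def2-TZVPD.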